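Let us start with what sits where on the board: `CC(=O)O[C:3]([CH:9]=[CH2:6])=[CH2:2].FC(F)[CH:5]=[O:1]>>CC(=O)O[C:3]1=[CH:9][CH2:6][O:1][C@@H:5](C(F)F)[CH2:2]1`. On the left, C3 carries the ester oxygen and stands between the methylene end C2 and the vinyl carbon C9, and C9 in turn holds the methylene end C6. The partner is an aldehyde: C5 bears the difluoromethyl group and its double bond to O1. Two bonds must form, C2-C5 and C6-O1, and the product is drawn with a six-membered ring. C3-C9 rises to a double bond, while C2-C3, C9-C6 and C5-O1 each drop to a single bond.

As drawn, from left to right, this step is a hetero-Diels-Alder reaction of a diene with a heterodienophile.

The forecaster reasoned that the ester oxygen on C3 would donate into the diene. It reasoned that the difluoromethyl group would make C5 strongly electrophilic. Both effects should pull the barrier down. The forecaster argued that a carbonyl partner should still be poorer than an alkene because its pi bond is strong. It expected a cost for the pyramidal change at C5 and for the lost conjugation of the diene. The forecaster reasoned that two pi bonds would become two sigma bonds in the new ring. It judged that the closure should release less than an all-carbon case because the carbonyl pi bond is strong.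

Now we need a convention for the numbers on the board: unless the sentence names something else, read every energy as electronic energy at ωB97M-V/def2-TZVP on geometries from B3LYP-D3(BJ)/def2-SVP in the gas phase and every barrier as measured from the separated molecules. How high is the climb to the saddle point? The calculation arrives at a barrier of 16.0 kcal/mol at ωB97M-V/def2-TZVP//B3LYP-D3(BJ)/def2-SVP in the gas phase, in electronic energy, above the separated molecules. The blind forecast of 21.0 kcal/mol for the barrier in electronic energy above the separated molecules at ωB97M-V/def2-TZVP//B3LYP-D3(BJ)/def2-SVP in the gas phase turned out 5.0 kcal/mol too high.

Where do we start counting? The two partners can also sit as a complex at the reactant end of the path. From that complex we read a barrier of 19.2 kcal/mol at ωB97M-V/def2-TZVP//B3LYP-D3(BJ)/def2-SVP in the gas phase, in electronic energy, above the complex of the two partners. We also have the two zeros at the level of the geometries. Counted from the complex of the two partners the barrier in electronic energy at B3LYP-D3(BJ)/def2-SVP in the gas phase is 5.4 kcal/mol higher than counted from the separated molecules. Keep basis-set superposition in mind: with a double-zeta basis, partners that sit close use each other's basis functions, so the complex and the saddle point both come out a few kcal/mol too low relative to the separated molecules.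

Now we keep the structures and change the method. One set of structures, the saddle point and the minima on both sides as optimised at B3LYP-D3(BJ)/def2-SVP, gives a barrier in electronic energy above the separated molecules in the gas phase of 10.3 kcal/mol at B3LYP-D3(BJ)/def2-SVP, 14.8 kcal/mol at B3LYP-D3(BJ)/def2-TZVP, 12.0 kcal/mol at M06-2X/6-31G(d), 13.5 kcal/mol at ωB97X-D/def2-SVP and 16.0 kcal/mol at ωB97M-V/def2-TZVP. Taking them one by one, set against B3LYP-D3(BJ)/def2-SVP, B3LYP-D3(BJ)/def2-TZVP//B3LYP-D3(BJ)/def2-SVP raises the barrier, counted from the separated molecules, by 4.5 kcal/mol; both barriers are in electronic energy in the gas phase. Next, set against B3LYP-D3(BJ)/def2-SVP, M06-2X/6-31G(d)//B3LYP-D3(BJ)/def2-SVP raises the barrier, counted from the separated molecules, by 1.7 kcal/mol; both barriers are in electronic energy in the gas phase. Then, set against B3LYP-D3(BJ)/def2-SVP, ωB97X-D/def2-SVP//B3LYP-D3(BJ)/def2-SVP raises the barrier, counted from the separated molecules, by 3.2 kcal/mol; both barriers are in electronic energy in the gas phase.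

Solvent goes on the board last. The barrier, counted from the separated molecules, moves by 0.3 kcal/mol on the way from the gas phase into a conductor-like polarizable continuum model of toluene, at B3LYP-D3(BJ)/def2-SVP, in electronic energy: the two values count as about the same. For the second toluene model, the barrier, counted from the separated molecules, moves by 0.8 kcal/mol on the way from the gas phase into the SMD (solvation model based on density) continuum model of toluene, at B3LYP-D3(BJ)/def2-SVP, in electronic energy: the two values count as about the same. In the other solvent, the barrier, counted from the separated molecules, moves by 0.5 kcal/mol on the way from the gas phase into a conductor-like polarizable continuum model of acetonitrile, at B3LYP-D3(BJ)/def2-SVP, in electronic energy: the two values count as about the same. With the other model, the barrier, counted from the separated molecules, falls by 1.3 kcal/mol on the way from the gas phase into the SMD (solvation model based on density) continuum model of acetonitrile, at B3LYP-D3(BJ)/def2-SVP, in electronic energy.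

Where does the step lead? The step ends at a reaction energy of -35.8 kcal/mol at ωB97M-V/def2-TZVP//B3LYP-D3(BJ)/def2-SVP in the gas phase, in electronic energy, between the separate, relaxed molecules of the two sides. The blind forecast of -24.0 kcal/mol for the reaction energy in electronic energy between the separate, relaxed molecules of the two sides at ωB97M-V/def2-TZVP//B3LYP-D3(BJ)/def2-SVP in the gas phase turned out 11.8 kcal/mol too high. The path spans a reaction energy of -31.0 kcal/mol at ωB97M-V/def2-TZVP//B3LYP-D3(BJ)/def2-SVP in the gas phase, in electronic energy, between the minima at the two ends of the path. We also have a reaction energy of -28.3 kcal/mol at B3LYP-D3(BJ)/def2-SVP in the gas phase, in electronic energy, between the minima at the two ends of the path.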